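Which groups sit on or next to the reacting atoms of `C=C/C=C/[c:8]1o[cH:9][cH:4][cH:2]1.C=C[CH:1]=[O:5]>>C=C/C=C/[C@:8]12O[C@H:9]([CH:4]=[CH:2]1)[O:5][C@@H:1]2C=C`? The furan `C=C/C=C/[c:8]1[cH:2][cH:4][cH:9]o1` carries a butadienyl chain on C8, and the acrolein `C=C[CH:1]=[O:5]` carries a vinyl group on its carbonyl carbon C1. As drawn, from left to right, this step is a hetero-Diels-Alder reaction of a diene with a heterodienophile.

Which atoms of each molecule take part? In the furan, all four ring carbons do. C8 and C2 are joined by a drawn double bond, C2 and C4 by a single bond, and C4 and C9 by a double bond. The ring oxygen links C8 to C9. Each of C2, C4 and C9 bears a hydrogen. In acrolein, the reacting pair is the carbonyl group, C1 and O5, and C1 also bears a hydrogen. The butadienyl chain and the vinyl group stand outside the reacting atoms, and their own bonds stay as drawn.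

Which bonds form? Two bonds form: C8-C1 closes between the ring carbon with the chain and the carbonyl carbon, and C9-O5 closes between the opposite ring carbon and the carbonyl oxygen.

What becomes of the bonds already there? C8-C2 and C4-C9 each drop to a single bond, and C2-C4 rises to a double bond. C1-O5 drops to a single bond.

What is new in the product `C=C/C=C/[C@:8]12[CH:2]=[CH:4][C@H:9]([O:5][C@@H:1]1C=C)O2`? The skeleton is now bicyclic, with the former furan oxygen bridging C8 and C9. C9 now bears two oxygens, and C8 bears both the butadienyl chain and C1.

The geometries come from B3LYP-D3(BJ)/def2-SVP; the barriers, electronic energies in the gas phase, count from the separated molecules. -8.6 kcal/mol: by so much this step's barrier moves from B3LYP/def2-SVP, 35.9 kcal/mol, to B3LYP-D3(BJ)/def2-SVP, 27.3 kcal/mol. The class's own record, 638 steps computed alike: a median move of -7.2 kcal/mol, eight of ten from -8.9 kcal/mol to -6.0 kcal/mol: this step lies inside that span. For a next step of this class computed alike: add the class's median to the barrier at B3LYP/def2-SVP and allow for 1.7 kcal/mol: so near the sum came to the barrier at B3LYP-D3(BJ)/def2-SVP in eight of ten or more of these steps. For this step too the sum came within the allowance: 28.7 kcal/mol, 1.4 kcal/mol from its barrier at B3LYP-D3(BJ)/def2-SVP.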